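`[CH3:3][C:5]1([CH2:1][CH2:8][CH2:7][CH2:2][CH2:4]1)[NH:6]C(=O)c1cc(c(cc1)C)S(N1CCCCC1)(=O)=O`

I start with the groups on the ring. C5 holds the amide nitrogen N6 and the methyl C3, and every other ring atom is a methylene. C5 has no hydrogen of its own.

`[CH3:3][C:5]1([CH2:1][CH2:8][CH2:7][CH2:2][CH2:4]1)[NH:6]C(=O)c1cc(c(cc1)C)S(N1CCCCC1)(=O)=O`

The moving part is C5-C4-C2-C7-C8-C1, a ring of six carbons. Its neighbours at C5 are C1 and C4. Next come C8 and C2, and C7 sits opposite C5. No bond forms or breaks: this is a cyclohexane ring leaving its chair. I follow N6 outward. It joins a carbonyl on a benzene ring, and that ring holds a methyl and a sulfonyl group tied to a piperidine. A neural network potential named OrbMol v2 produced coordinates and energies. The benzene ring and the piperidine stay outside the atoms I track. The chair is the one in which N6 on C5 is axial and C3 on C5 is equatorial. A chair with an axial group need not be the lower of the ring's two chairs. The two minima are a chair and a twist-boat.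

The forecaster began from the bare cyclohexane ring, with its familiar cost of leaving the chair and a twist-boat well above it. It reasoned that the axial N6 suffered gauche contacts with C2 and C8 and their axial hydrogens, which the amide could only partly ease by turning. It judged that reaching the twist-boat relieved much of this crowding, though new eclipsing appeared and the fully substituted C5 still left a group in a pseudo-axial site. It also thought that strain already present at the quaternary centre took a little off both the crest and the end point. It treated the aryl ring, sulfonyl group and piperidine as spectators, apart from weak dispersion contact and a slight amide rotation that helped the twisted form. It therefore settled on a barrier just below that of the parent ring and an end point a little under the parent twist-boat.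

Now the calculation. I take the energies in order. Counting starts at the first minimum, in gas-phase electronic energy, where nothing else is named. I read a barrier of 12.2 kcal/mol in electronic energy. The path was followed from one starting conformer. For the barrier in electronic energy the forecast stood at 10.0 kcal/mol, 2.2 kcal/mol too low. I add a free energy barrier of 12.3 kcal/mol at 298 K (Grimme's treatment of low modes). Next I check the end point. The end lies 5.8 kcal/mol above the start in electronic energy. On the end minus the start in electronic energy the forecaster offered 5.0 kcal/mol, which is 0.8 kcal/mol too low. In free energy at 298 K, end minus start is 5.5 kcal/mol. I also note a return barrier of 6.4 kcal/mol in electronic energy. The potential stands in for ωB97M-V in def2-TZVPD. In the chair the ring's puckering amplitude is 0.56 Å, at the transition state 0.58 Å, in the twist-boat 0.79 Å. The step stops before the opposite chair, which was not calculated.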